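Let's start at the board, with the step as drawn: `COC[C:2]#[N+:1][CH-:9][C:10]1=[C:6]([CH3:7])CCC1>>COC/[CH:2]=[N:1]/[CH:9]=[C:10]1/CCC[C:6]1=[CH2:7]`. C2, the nitrile carbon, carries a methoxymethyl group and is triply bonded to N1, which bears the positive charge. N1 is joined to C9, a carbon with one hydrogen and the formal negative charge. C9 stands on C10, and C10 is doubly bonded to C6. Both of these atoms belong to a ring. That ring has five carbons. C6 carries the methyl group, C7, and one of its hydrogens is named H7.

In the right-hand structure, the former H7 sits on C2. H7-C2 forms and H7-C7 breaks. C7-C6 rises to a double bond, C10-C9 rises to a double bond, C6-C10 drops to a single bond, and N1-C2 drops to a double bond.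

As drawn, from left to right, this step is a [1,6] shift of hydrogen from a methyl group, cis to the dipole on the far carbon of the vinyl group, to the nitrile carbon of a C-vinyl nitrile ylide, giving a 2-azatriene.

How high is the climb for H7 on its way from C7 to C2? From which starting point do we count it? How far does the number move when we keep the geometries and change the level, and how far when we change the surroundings? And where does the step end?

Unless something else is named, barriers are counted from the reactant at its lowest located minimum and given in electronic energy, in the gas phase, at ωB97M-V/def2-TZVP//B3LYP-D3(BJ)/def2-SVP. On that footing, the calculation places the saddle point at a barrier of 18.7 kcal/mol above the reactant at its lowest located minimum, in electronic energy at ωB97M-V/def2-TZVP//B3LYP-D3(BJ)/def2-SVP in the gas phase.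

The path itself begins at a minimum of its own. Counted from there, we have a barrier of 16.2 kcal/mol above the minimum at the reactant end of the path, in electronic energy at ωB97M-V/def2-TZVP//B3LYP-D3(BJ)/def2-SVP in the gas phase.

Now we keep the saddle point and the minima fixed and change the method that prices them. On the geometries optimised at B3LYP-D3(BJ)/def2-SVP, the saddle point's and those of the minima on both sides, the barrier in electronic energy above the reactant at its lowest located minimum in the gas phase comes to 15.3 kcal/mol at B3LYP-D3(BJ)/def2-SVP, 18.9 kcal/mol at M06-2X/6-311+G(d,p), 14.0 kcal/mol at PBE0-D3(BJ)/def2-SVP, 15.5 kcal/mol at PBE0-D3(BJ)/def2-TZVP and 18.7 kcal/mol at ωB97M-V/def2-TZVP.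

Each of these can be set against the level on which the geometries were optimised. Take the shifts one at a time. To begin, going from B3LYP-D3(BJ)/def2-SVP to M06-2X/6-311+G(d,p)//B3LYP-D3(BJ)/def2-SVP, in electronic energy in the gas phase, raises the barrier, counted from the reactant at its lowest located minimum, by 3.6 kcal/mol. Next, going from B3LYP-D3(BJ)/def2-SVP to PBE0-D3(BJ)/def2-SVP//B3LYP-D3(BJ)/def2-SVP, in electronic energy in the gas phase, lowers the barrier, counted from the reactant at its lowest located minimum, by 1.3 kcal/mol. Then, going from B3LYP-D3(BJ)/def2-SVP to PBE0-D3(BJ)/def2-TZVP//B3LYP-D3(BJ)/def2-SVP, in electronic energy in the gas phase, moves the barrier, counted from the reactant at its lowest located minimum, by 0.2 kcal/mol: the two values count as about the same.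

Last, we surround the molecule with a continuum. Start with one solvent and its two models. At B3LYP-D3(BJ)/def2-SVP, in electronic energy, a conductor-like polarizable continuum model of acetonitrile in place of the gas phase raises the barrier, counted from the reactant at its lowest located minimum, by 1.2 kcal/mol, and at B3LYP-D3(BJ)/def2-SVP, in electronic energy, the SMD (solvation model based on density) continuum model of acetonitrile in place of the gas phase raises the barrier, counted from the reactant at its lowest located minimum, by 1.8 kcal/mol.

Now the second solvent, again with both models. At B3LYP-D3(BJ)/def2-SVP, in electronic energy, a conductor-like polarizable continuum model of toluene in place of the gas phase moves the barrier, counted from the reactant at its lowest located minimum, by 0.6 kcal/mol: the two values count as about the same, and at B3LYP-D3(BJ)/def2-SVP, in electronic energy, the SMD (solvation model based on density) continuum model of toluene in place of the gas phase raises the barrier, counted from the reactant at its lowest located minimum, by 1.1 kcal/mol.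

That leaves the far end of the path. The step has a reaction energy of -21.2 kcal/mol between the minima at the two ends of the path, in electronic energy at ωB97M-V/def2-TZVP//B3LYP-D3(BJ)/def2-SVP in the gas phase. It also shows a reaction energy of -15.2 kcal/mol between the minima at the two ends of the path, in electronic energy at B3LYP-D3(BJ)/def2-SVP in the gas phase.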